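Three drawn bonds decide this step, and they can be read from `CC(C)(c1cccc(F)c1)[C:3]#[CH:8].C[S:5][OH:9]>>CC(C)(c1cccc(F)c1)/[CH:3]=[CH:8]/[S@@:5](C)=[O:9]`: C3-H9 forms, C8-S5 forms and O9-H9 breaks.

What do the structures on the left offer? One molecule has a triple bond between C3 and C8. C8 is the terminal carbon and carries its own hydrogen. C3 is attached to a carbon bearing two methyl groups and a fluorine-substituted phenyl ring. The other molecule is a short chain: a methyl group on S5, O9 on S5, and H9 on O9.

What has become of these atoms on the right? C3 and C8 are joined by a double bond. The former H9 now sits on C3, and S5 sits on C8. S5 keeps its methyl group and O9, and the S5-O9 bond has gone from single to double.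

The step drawn here, read from left to right, is a syn addition of a sulfenic acid to an alkyne over five centres, giving the vinyl sulfoxide.

Two questions remain open. How high is the saddle point between these structures? And does the barrier stay one number when the level of theory is replaced on the same geometries?

The height comes first, and a height needs a convention. The setting, unless another is named: electronic energy, ωB97M-V/def2-TZVP//B3LYP-D3(BJ)/def2-SVP, the gas phase, with a barrier measured from the separated molecules. The calculation arrives at a barrier of 14.9 kcal/mol at ωB97M-V/def2-TZVP//B3LYP-D3(BJ)/def2-SVP in the gas phase, in electronic energy, above the separated molecules.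

Now for the second question, where the structures stay as they are and only the energy evaluation changes. On the geometries optimised at B3LYP-D3(BJ)/def2-SVP, the saddle point's and those of the minima on both sides, the barrier in electronic energy above the separated molecules in the gas phase comes to 8.4 kcal/mol at B3LYP-D3(BJ)/def2-SVP, 5.9 kcal/mol at PBE0-D3(BJ)/def2-SVP, 13.2 kcal/mol at ωB97X-D/def2-SVP and 14.9 kcal/mol at ωB97M-V/def2-TZVP.

Each of these figures can also be set against the level that produced the geometries. For the first comparison, going from B3LYP-D3(BJ)/def2-SVP to PBE0-D3(BJ)/def2-SVP//B3LYP-D3(BJ)/def2-SVP, in electronic energy in the gas phase, lowers the barrier, counted from the separated molecules, by 2.5 kcal/mol. For the second, going from B3LYP-D3(BJ)/def2-SVP to ωB97X-D/def2-SVP//B3LYP-D3(BJ)/def2-SVP, in electronic energy in the gas phase, raises the barrier, counted from the separated molecules, by 4.8 kcal/mol.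

Where does the step lead once the saddle point is passed?

The path closes with a -16.7 kcal/mol reaction energy at B3LYP-D3(BJ)/def2-SVP in the gas phase, in electronic energy, between the minima at the two ends of the path.

The calculation also finds a -24.5 kcal/mol reaction energy at ωB97M-V/def2-TZVP//B3LYP-D3(BJ)/def2-SVP in the gas phase, in electronic energy, between the minima at the two ends of the path.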